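Take the step `C=CC[N+:2](=[CH2:6])[O-:4].C[C:3]#[CH:1]>>C=CC[N:2]1[CH2:6][CH:1]=[C:3](C)[O:4]1` and look for C6-C1 and O4-C3 on its left side: do you find them? They stand only on the right: these two bonds have to be made. As drawn, from left to right, this step is a 1,3-dipolar cycloaddition of a nitrone to an alkyne.

What does each molecule bring to those bonds? The nitrone `C=CC[N+:2](=[CH2:6])[O-:4]` has its nitrogen, N2, drawn with a formal plus charge and a double bond to C6, a methylene end. O4 hangs on N2 by a single bond and carries the formal minus charge. N2 also bears the allyl group, a three-carbon chain with a terminal double bond of its own, and that double bond stands unchanged on the right. The alkyne `[CH:1]#[C:3]C` has a triple bond between C1 and C3. C1 is the terminal carbon and bears one hydrogen; C3 bears the methyl group.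

Which end goes where? The labels tell you: C1, the hydrogen-bearing end, joins C6, and C3, the methyl-bearing end, joins O4. And what gives way for the new bonds? C6-N2 drops to a single bond, and C1-C3 drops to a double bond. At the saddle point the reacting atoms form a ring of five atoms.

The product `C=CC[N:2]1[CH2:6][CH:1]=[C:3](C)[O:4]1` holds a new five-membered ring of N2, C6, C1, C3 and O4, and it carries no formal charge. In that ring C6 is a methylene group between N2 and C1, the double bond joins C1, with its hydrogen, to C3, with its methyl group, and N2 keeps the allyl group.

The geometries come from B3LYP-D3(BJ)/def2-SVP; the barriers, electronic energies in the gas phase, count from the separated molecules. This step's barrier is 13.4 kcal/mol at B3LYP/def2-SVP and 7.7 kcal/mol at B3LYP-D3(BJ)/def2-SVP: it moves by -5.7 kcal/mol. Over 194 steps of the class, computed alike, that change has a median of -7.7 kcal/mol; its middle eight tenths run from -9.1 kcal/mol to -6.1 kcal/mol: this step lies over the upper end of that span. In eight of ten or more of these steps the class's median, added to the barrier at B3LYP/def2-SVP, gave the barrier at B3LYP-D3(BJ)/def2-SVP to within 1.6 kcal/mol: on a next step of the class computed alike allow for that much. For this step the sum did not come within the allowance: 5.7 kcal/mol, 2.0 kcal/mol from its barrier at B3LYP-D3(BJ)/def2-SVP; taken as it is, the barrier at B3LYP/def2-SVP misses that at B3LYP-D3(BJ)/def2-SVP by 5.7 kcal/mol; this step is itself among the 194 steps counted.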